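`CCC(=O)[C:4]1=[N:5][C@H:6](C)[CH2:1]1>>CCC(=O)[C:4](/[N:5]=[CH:6]\C)=[CH2:1]`

`C[C@@H:6]1[CH2:1][C:4](CC#N)=[N:5]1>>C/[CH:6]=[N:5]\[C:4](CC#N)=[CH2:1]`

The pair shown is made of two reactions of a single class: each time, from left to right as drawn, a four-electron ring opening of a 1-azetine.

Both reactions have a four-membered ring of three carbons and one nitrogen on the left-hand side and an open chain on the right-hand side. The labels mean the same in each: C1 is the ring methylene carbon, C4 is the carbon doubly bonded to N5, and C6 is the carbon bearing the methyl group. C1-C6 breaks, and the ring is gone. C1-C4 rises to a double bond, N5-C6 rises to a double bond, and C4-N5 drops to a single bond. The right-hand side therefore has a terminal methylene at C1 and a chain running from C4 through N5 to C6. The group that differs stands on C4, an atom whose bonds change, on both sides of each reaction. In the propanoyl member the propanoyl group is attached to C4 through its carbonyl carbon. In the cyanomethyl member the cyanomethyl group is attached to C4 through its methylene carbon, which carries the cyano group.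

Right-hand side less left-hand side, taken between the reactant and the product, each at its lowest located minimum: that is either member's reaction energy; what is compared throughout is the electronic reaction energy at B3LYP-D3(BJ)/def2-SVP; which member has the lower, that is the more negative, reaction energy is said only for differences above 1.0 kcal/mol; in the solvent model no structure is relaxed again: reactants and products stand as optimised in the gas phase. The reaction energies in the gas phase are -6.4 kcal/mol (the propanoyl member) and -5.9 kcal/mol (the cyanomethyl member): a difference of 0.5 kcal/mol, too close to call. In a conductor-like polarizable continuum model of toluene, -6.4 kcal/mol is computed as the reaction energy of the propanoyl member, -5.3 kcal/mol as that of the cyanomethyl member; the propanoyl member's reaction energy is the lower of the two, by 1.1 kcal/mol. On paper, the cyanomethyl member's reaction forwards and the propanoyl member's backwards add up to an exchange, whose energy is the cyanomethyl member's reaction energy less the propanoyl member's. On going from the gas phase to the conductor-like model of toluene the reaction energy of the propanoyl member shifts by 0.0 kcal/mol, the one of the cyanomethyl member by +0.6 kcal/mol; the difference was +0.5 kcal/mol and becomes +1.1 kcal/mol: a change of 0.6 kcal/mol. From 264 reactions of this class 313 pairs were formed and counted: the median sizes are 0.5 kcal/mol for the shift of a reaction energy and 0.2 kcal/mol for the change of a difference; in eight pairs out of ten the change stays at 0.5 kcal/mol or less; for the 232 pairs that can be ranked in the gas phase, the ranking in the conductor-like model of toluene is the same in 225, reversed in none and too close to call in 7; this pair is one of the pairs counted for the class. Given a further pair from this class, no correction is applied: the difference in the gas phase is taken over in the conductor-like model of toluene, and eight times out of ten that misses by 0.5 kcal/mol or less; the ranking is kept in 225 of 232 ranked pairs; for a single reaction energy the median shift is 0.5 kcal/mol: at least twice a difference's 0.2 kcal/mol; the counts compare one setting with the other and give no verdict on the continuum model. Held against that rule, this pair's difference changes by 0.6 kcal/mol, outside the rule's 0.5 kcal/mol; no ranking can be given in the gas phase; in the conductor-like model of toluene the propanoyl member is the lower.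

How often such an estimate holds was counted on some computed cases of the class; for further cases it may hold less often.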